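Exam question: trace the step `C[N+:2](=[CH2:4])[N-:8]C(=O)C(F)(F)F.C1CC1[CH:7]=[CH2:1]>>C[N:2]1[CH2:4][CH2:1][C@H:7](C2CC2)[N:8]1C(=O)C(F)(F)F` along its path from the reactant end to the product end.

The first reactant `C[N+:2](=[CH2:4])[N-:8]C(=O)C(F)(F)F` has a chain of three atoms, C4, N2 and N8. N2 carries a methyl group and a formal positive charge, and a double bond joins it to C4, a methylene end. N8 carries a formal negative charge and an acyl group, a carbonyl that bears a trifluoromethyl group. The second reactant `C1CC1[CH:7]=[CH2:1]` is an alkene: C7 carries a cyclopropyl group and C1 is a methylene end. Two bonds form, C4-C1 and N8-C7, and C4 and N8 are the two ends of the chain. C4-C1 joins two methylene carbons; N8-C7 joins the nitrogen with the acyl group to the carbon with the cyclopropyl group. C4-N2 drops to a single bond, and C1-C7 drops to a single bond. C1 and C7 stay bonded, as do N2 and N8, so the ring runs N2, C4, C1, C7, N8. The product `C[N:2]1[CH2:4][CH2:1][C@H:7](C2CC2)[N:8]1C(=O)C(F)(F)F` holds a five-membered ring. In that ring N2 keeps its methyl group, N8 its acyl group and C7 its cyclopropyl group.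

The step drawn here, read from left to right, is a 1,3-dipolar cycloaddition of an azomethine imine to an alkene. The transition state has the endo shape.

For what comes, unless the sentence names something else, read every energy as electronic energy at B3LYP-D3(BJ)/def2-SVP in the gas phase and every barrier as measured from the complex of the two partners. Here, by bond order is meant the Wiberg bond order in the IAO basis, by charge the IAO charge.

The atoms to watch are C4 and C1, and N8 and C7. The point at 2% of the stretch of the path in which the bonds change has an electronic energy at B3LYP-D3(BJ)/def2-SVP in the gas phase of 4.7 kcal/mol above the complex of the two partners, with 2.62 Å for C4-C1 (bond order 0.08), 2.85 Å for N8-C7 (0.03).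

Where does the transition state lie? The transition state comes at 37% of the stretch of the path in which the bonds change.

How high does the path stand there? The calculation gives a barrier of 12.3 kcal/mol above the complex of the two partners, in electronic energy at B3LYP-D3(BJ)/def2-SVP in the gas phase. Beside it stands a barrier of 16.5 kcal/mol above the complex of the two partners, in electronic energy at ωB97M-V/def2-TZVP//B3LYP-D3(BJ)/def2-SVP in the gas phase.

How far have the bond changes come there? Judged by how far the bond changes have come at the transition state, 34% on average (under 40% early, over 60% late), the transition state is early; the per cent of the stretch says where it lies on the way, which is another measure.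

Which of the two new bonds has come further at that point? C4-C1 is further along than N8-C7 at the transition state.

Do the bonds change together or one after the other? Along the path N8-C7 lags behind C4-C1. Bond by bond, C4-C1 is half changed at 37% of the stretch of the path in which the bonds change, and N8-C7 is half changed at 68% of that stretch. The path runs in one stage.

The same pairs of atoms, C4 with C1 and N8 with C7, are the ones to read at the next point. The point at 99% of the stretch of the path in which the bonds change has an electronic energy at B3LYP-D3(BJ)/def2-SVP in the gas phase of 16.0 kcal/mol below the complex of the two partners, with 1.55 Å for C4-C1 (bond order 0.98), 1.63 Å for N8-C7 (0.85). The point at 99% of that stretch is not the path's end: its energy stands 15.0 kcal/mol above the minimum at the product end of the path. The step has a -31.0 kcal/mol reaction energy between the minima at the two ends of the path, in electronic energy at B3LYP-D3(BJ)/def2-SVP in the gas phase.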